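The forecaster thought of a very reactive dipole and an activated alkene as soon as the two structures came into view. With labels on the reacting atoms, the step is drawn as `[CH2:9]=[O+:4][O-:7].CC(=O)O[CH:5]=[C:1](C)C>>CC(=O)O[C@H:5]1[O:7][O:4][CH2:9][C:1]1(C)C`. The step drawn here, read from left to right, is a 1,3-dipolar cycloaddition of a carbonyl oxide to an alkene. Partner A is `[CH2:9]=[O+:4][O-:7]`, which bears O4, O7 and C9, and partner B is `CC(=O)O[CH:5]=[C:1](C)C`, which bears C1 and C5.

Partner A is a chain of three atoms, C9, O4 and O7, with the positive formal charge on the middle atom O4 and the negative formal charge on the terminal atom O7. C9 is a methylene end. Partner B has a carbon-carbon double bond between C1 and C5. C5 carries the acetoxy group through its ester oxygen, and C1 carries two methyl groups. Two bonds form, C9-C1 and O7-C5. The C9-O4 double bond drops to a single bond. The C1-C5 double bond drops to a single bond as well. The product carries a five-membered ring in which two oxygen atoms stand next to each other. In that ring C5 is bonded to two oxygen atoms, and C1 has four carbon neighbours.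

The forecaster reasoned that the oxygen substituent on C5 would push electron density toward C1. It reasoned that C1 should then bond to the electrophilic carbon C9. O7 was expected to close onto C5. The forecaster thought that C5 could stabilise developing positive character through its acetoxy oxygen. The forecaster concluded that so reactive a dipole and so activated an alkene should face a low barrier above the complex of the two partners. The two methyl groups on C1 were expected to resist the approach of C9. The forecaster inferred that they would keep C9-C1 the longer of the two forming distances. The forecaster concluded that a low barrier and long forming bonds should place the transition state early, close to the reactant complex.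

The optimised transition state has C9-C1 at 2.33 Å at the transition state. The forecast of 2.30 Å for C9-C1 came out 0.03 Å too short, which counts as a hit. For the carbon-oxygen bond, the same structure has O7-C5 at 2.49 Å. The forecast of 2.10 Å for O7-C5 came out 0.39 Å too short. The guess that C9-C1 would be the longer of the two forming distances did not hold. The closed ring has C9-C1 at 1.55 Å at the product end of the path and O7-C5 at 1.40 Å.

How far have the bonds come at the transition state? By bond order is meant the Wiberg bond order in the IAO basis, by charge the IAO charge, at B3LYP-D3(BJ)/def2-SVP. The calculation has C9-C1 with a bond order of 0.25 at the transition state and O7-C5 with a bond order of 0.16. Next to them stand C9-O4 with a bond order of 1.42 and C1-C5 with a bond order of 1.55. C9-C1 has covered 25% of the way to its product bond order, and O7-C5 has covered 16% of the way to its product bond order. On average the two forming bonds stand at 21% of their change in bond order. The blind forecast that the transition state would be early holds: the transition state is early. The path has a single stage.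

The next question concerns the charge carried by each partner. Partner A has taken up 0.15 e of charge at the transition state, and partner B has given up 0.15 e of charge at the transition state.

Energies come next. What follows is electronic energy with zero-point energy at ωB97M-V/def2-TZVP on geometries from B3LYP-D3(BJ)/def2-SVP in the gas phase wherever nothing else is named, with each barrier counted from the complex of the two partners. Both partners pay for the shapes they take on at the transition state: the electronic distortion energy of partner A at B3LYP-D3(BJ)/def2-SVP in the gas phase, 5.3 kcal/mol, and that of partner B, 5.8 kcal/mol, are about the same. Against that stands an electronic interaction energy of -17.0 kcal/mol between the two distorted partners at the transition state at B3LYP-D3(BJ)/def2-SVP in the gas phase. The step as a whole comes with a -60.7 kcal/mol reaction energy in electronic energy with zero-point energy between the minima at the two ends of the path at ωB97M-V/def2-TZVP//B3LYP-D3(BJ)/def2-SVP in the gas phase.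

How high is the climb from the complex? On the geometries optimised at B3LYP-D3(BJ)/def2-SVP, the saddle point's and those of the minima on both sides, the barrier in electronic energy with zero-point energy above the complex of the two partners in the gas phase comes to 5.5 kcal/mol at B3LYP-D3(BJ)/def2-SVP, 5.4 kcal/mol at B3LYP-D3(BJ)/6-31G(d), 6.2 kcal/mol at B3LYP-D3(BJ)/def2-TZVP, 8.2 kcal/mol at ωB97X-D/def2-TZVP and 6.7 kcal/mol at ωB97M-V/def2-TZVP. The blind forecast of 3.0 kcal/mol for the barrier in electronic energy with zero-point energy above the complex of the two partners at ωB97M-V/def2-TZVP//B3LYP-D3(BJ)/def2-SVP in the gas phase came out 3.7 kcal/mol too low.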